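Take the step `C[O:6][CH2:3][CH:9](C)[OH:7]>>C[O:6][CH:9](C)[CH2:3][OH:7]` and read off what sits at the reacting atoms: C3 is a methylene carbon bearing the ether oxygen O6, and its neighbour C9 bears a methyl group, one hydrogen and the hydroxyl oxygen O7. A class here gathers steps in which the same bonds change; in this step two carbon-oxygen bonds form and two carbon-oxygen bonds break; its fellow members are steps that start from one molecule, from two public data sets, recomputed here. Of a structure only the changing bonds, and which of them have an atom in common, decide on membership; 9 non-hydrogen atoms is the largest member's size. What kind of molecule do you start from? It is a single open chain of three carbons, with a methyl ether on the end carbon C3 and a secondary alcohol on the middle carbon C9. What do the two oxygens carry beyond those carbons? O6 carries a methyl group, and O7 carries a hydrogen. Now compare the two sides of the arrow: which bonds must change? C3-O6 breaks and C9-O7 breaks, while C9-O6 forms and C3-O7 forms. Where do these four bonds meet? C3, C9, O6 and O7 are the reacting atoms, and at the saddle point they form a ring of four atoms. What is new in the product? C9 now bears the methoxy oxygen O6 beside its methyl group and hydrogen, and C3 bears the hydroxyl oxygen O7, which gives you a primary alcohol. Barriers from the minimum at the reactant end of the path, in electronic energy, in the gas phase, on geometries optimised at B3LYP-D3(BJ)/def2-SVP. Between B3LYP/def2-SVP and B3LYP-D3(BJ)/def2-SVP this step's barrier moves by -0.2 kcal/mol: from 85.7 kcal/mol to 85.5 kcal/mol. The class's own record, 127 steps computed alike: a median move of -0.3 kcal/mol, eight of ten from -0.6 kcal/mol to 0.0 kcal/mol: this step lies inside that span. A small median move, -0.3 kcal/mol: the allowance is what to mind; for a next step computed alike expect the barrier at B3LYP-D3(BJ)/def2-SVP within 0.3 kcal/mol of its barrier at B3LYP/def2-SVP plus the class's median: in the class itself that held for eight of ten or more of the steps. Two distances for this step: 0.2 kcal/mol between its barriers at B3LYP/def2-SVP and at B3LYP-D3(BJ)/def2-SVP as they stand, 0.1 kcal/mol once the median is added (85.4 kcal/mol): the latter is within the allowance. This step belongs to the 127 steps counted.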